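A student asks: for the step `C[CH2:6][OH:4].CC(=O)OCC/[CH:9]=[N:8]/C>>C[CH:6]=[O:4].CC(=O)OCC[CH2:9][NH:8]C`, what barrier does the calculation give, and how far does that number differ from one level of theory to another?

Start with the bonds that have to change. Two bonds form, H6-C9 and H4-N8, and two break, H6-C6 and O4-H4. The alcohol `C[CH2:6][OH:4]` carries H4 on O4 and H6 on C6, and the imine `C/[N:8]=[CH:9]/CCOC(C)=O` takes up the former H6 on C9 and the former H4 on N8. On the alcohol side, C6-O4 rises to a double bond, which gives `CC=O`. On the imine side, C9-N8 drops to a single bond, which gives `CNCCCOC(C)=O`.

The step drawn here, read from left to right, is an uncatalysed transfer of two hydrogens from an alcohol to an imine.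

The saddle point of this step and the minima on both sides were optimised at B3LYP-D3(BJ)/def2-SVP. Each other level is a single-point energy on those geometries. So ask three things of every level. How high is the barrier? What is the reaction energy? How far does each number stand from the one at the geometry's own level?

The setting, unless another is named: electronic energy, B3LYP-D3(BJ)/def2-SVP, the gas phase, with a barrier measured from the separated molecules.

Begin where the geometries were found: the calculation gives a 20.0 kcal/mol barrier above the separated molecules, in electronic energy at B3LYP-D3(BJ)/def2-SVP in the gas phase. For the two sides of the step it finds a reaction energy of -8.0 kcal/mol between the separate, relaxed molecules of the two sides, in electronic energy at B3LYP-D3(BJ)/def2-SVP in the gas phase.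

Now keep the basis set and take another functional. On the same geometries there is an 18.7 kcal/mol barrier above the separated molecules, in electronic energy at PBE0-D3(BJ)/def2-SVP//B3LYP-D3(BJ)/def2-SVP in the gas phase. Its companion figure is a reaction energy of -8.0 kcal/mol between the separate, relaxed molecules of the two sides, in electronic energy at PBE0-D3(BJ)/def2-SVP//B3LYP-D3(BJ)/def2-SVP in the gas phase. Going from B3LYP-D3(BJ)/def2-SVP to PBE0-D3(BJ)/def2-SVP//B3LYP-D3(BJ)/def2-SVP, in electronic energy in the gas phase, lowers the barrier, counted from the separated molecules, by 1.3 kcal/mol.

Next, return to the functional of the geometries and take another basis set. This calculation yields a 21.9 kcal/mol barrier above the separated molecules, in electronic energy at B3LYP-D3(BJ)/6-31G(d)//B3LYP-D3(BJ)/def2-SVP in the gas phase. Beside it stands a reaction energy of -8.3 kcal/mol between the separate, relaxed molecules of the two sides, in electronic energy at B3LYP-D3(BJ)/6-31G(d)//B3LYP-D3(BJ)/def2-SVP in the gas phase. Going from B3LYP-D3(BJ)/def2-SVP to B3LYP-D3(BJ)/6-31G(d)//B3LYP-D3(BJ)/def2-SVP, in electronic energy in the gas phase, raises the barrier, counted from the separated molecules, by 1.9 kcal/mol.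

Stay with that basis set and remove the dispersion term. The computed result is a 28.1 kcal/mol barrier above the separated molecules, in electronic energy at B3LYP/6-31G(d)//B3LYP-D3(BJ)/def2-SVP in the gas phase. For the two sides there is a reaction energy of -6.6 kcal/mol between the separate, relaxed molecules of the two sides, in electronic energy at B3LYP/6-31G(d)//B3LYP-D3(BJ)/def2-SVP in the gas phase. Going from B3LYP-D3(BJ)/def2-SVP to B3LYP/6-31G(d)//B3LYP-D3(BJ)/def2-SVP, in electronic energy in the gas phase, raises the barrier, counted from the separated molecules, by 8.1 kcal/mol.

One functional remains, on that basis set again. Here the calculation arrives at a 27.6 kcal/mol barrier above the separated molecules, in electronic energy at M06-2X/6-31G(d)//B3LYP-D3(BJ)/def2-SVP in the gas phase. With it comes a reaction energy of -7.0 kcal/mol between the separate, relaxed molecules of the two sides, in electronic energy at M06-2X/6-31G(d)//B3LYP-D3(BJ)/def2-SVP in the gas phase. Going from B3LYP-D3(BJ)/def2-SVP to M06-2X/6-31G(d)//B3LYP-D3(BJ)/def2-SVP, in electronic energy in the gas phase, raises the barrier, counted from the separated molecules, by 7.6 kcal/mol.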